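Let us begin with what is drawn on the board. The first molecule is `C[C:4](C)=[S+:5][O-:7]`: C4 carries two methyl groups and is double-bonded to S5, and S5 carries O7, with a formal positive charge on sulfur and a formal negative charge on oxygen. The second is the alkyne `CC[C:8]#[C:1]C`: C1 carries a methyl group, C8 carries an ethyl group, and a triple bond joins the two. So the three-atom unit has two unlike ends, a carbon with two methyl groups and a bare oxygen, and the alkyne has two ends that differ by one methylene unit.

We can lay one molecule across the other in two ways. Path 2 is `C[C:4](C)=[S+:5][O-:7].CC[C:8]#[C:1]C>>CC[C:8]1=[C:1](C)[O:7][S:5][C:4]1(C)C`: C4-C8 forms, O7-C1 forms, and the ring oxygen ends up on the carbon with the methyl group. Path 1 is `C[C:4](C)=[S+:5][O-:7].CC[C:8]#[C:1]C>>CC[C:8]1=[C:1](C)[C:4](C)(C)[S:5][O:7]1`: C4-C1 forms, O7-C8 forms, and the ring oxygen ends up on the carbon with the ethyl group. Each path makes one new carbon-carbon bond and one new carbon-oxygen bond. Each closes a five-membered ring of C4, S5, O7 and the two alkyne carbons, and the triple bond ends as a ring double bond. C4-S5 drops to a single bond on both paths. The two products are `CCC1=C(C)OSC1(C)C` and `CCC1=C(C)C(C)(C)SO1`.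

What would one expect from the drawings alone? The forecaster reasoned that methyl and ethyl would be weak, similar donors. It thought that the two alkyne carbons would be almost indistinguishable electronically. The forecaster judged that any difference would have to come from the size of the group on the alkyne carbon that C4 attacks. It reasoned that methyl and ethyl would differ very little in that respect. The forecaster expected that the two barriers would be effectively the same.

Unless something else is named, an energy here is an electronic energy at ωB97M-V/def2-TZVP on geometries from B3LYP-D3(BJ)/def2-SVP in the gas phase, and a barrier is counted from the separated molecules. On the two barriers, the blind forecast that the two barriers would come out about the same holds: the barrier in electronic energy above the separated molecules at ωB97M-V/def2-TZVP//B3LYP-D3(BJ)/def2-SVP in the gas phase on path 2, 25.0 kcal/mol, and that on path 1, 25.5 kcal/mol, are about the same.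

Now we follow each path to its transition state, where the reacting atoms form a ring of five. By bond order is meant the Wiberg bond order in the IAO basis, by charge the IAO charge, at B3LYP-D3(BJ)/def2-SVP. The two forming bonds are the ones we watch. On path 2, C4-C8 has made 34% of its change in bond order at the transition state of path 2, and O7-C1 has made 27% of its change in bond order. Over on path 1, C4-C1 has made 34% of its change in bond order at the transition state of path 1, and O7-C8 has made 28% of its change in bond order. The transition state is early in both paths.

What do the alkyne carbons carry at the saddle point, the one meeting C4 and the one meeting O7? Path 2 shows -0.11 e on C8 at the transition state of path 2 and 0.04 e on C1. Path 1 shows -0.11 e on C1 at the transition state of path 1 and 0.04 e on C8. For the atoms of the other molecule, the two paths are about the same in the charge on C4 and the charge on O7, all at the transition state.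

Let us put the two saddle points next to each other. In the calculation, the barrier in electronic energy above the separated molecules at ωB97M-V/def2-TZVP//B3LYP-D3(BJ)/def2-SVP in the gas phase of path 1 and that of path 2 lie 0.5 kcal/mol apart, which counts as about the same. Path 2 and path 1 lie too close to name a winner.

Next we look at the two rings at the far end of the paths. The reaction energy in electronic energy between the separate, relaxed molecules of the two sides at ωB97M-V/def2-TZVP//B3LYP-D3(BJ)/def2-SVP in the gas phase on path 2, -46.0 kcal/mol, and that on path 1, -46.5 kcal/mol, are about the same.

One more look at the same two saddle points: the barrier in electronic energy above the separated molecules at B3LYP-D3(BJ)/def2-SVP in the gas phase on path 2, 15.5 kcal/mol, and that on path 1, 15.8 kcal/mol, are about the same.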